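Where on its path does the saddle point of the step `CC[C:5]1=[CH:10][CH2:9][CH:6]=[C:8](C)[CH2:11]1>>CC[c:5]1[cH:10][cH:9][cH:6][c:8](C)[cH:11]1.[H][H]` lie, and how does that place stand among the steps of its class? The bonds to be made and broken are these: H9-H11 forms, H9-C9 breaks and C11-H11 breaks. One bond forms and two break. The new bond joins two hydrogens, and these two come from different ring carbons, H9 from C9 and H11 from C11. The reactant `CC[C:5]1=[CH:10][CH2:9][CH:6]=[C:8](C)[CH2:11]1` is a ring of six carbons, running C5, C10, C9, C6, C8, C11 and back to C5. As drawn, it holds two double bonds, C10-C5 and C8-C6, and two methylene carbons, C9 and C11. Each methylene carbon carries two hydrogens: one of those on C9 is H9, and one of those on C11 is H11. The products are the arene `CCc1cccc(C)c1` and dihydrogen `[H][H]`. As drawn, from left to right, this step is a loss of dihydrogen from a cyclohexa-1,4-diene to an arene.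

Now the account of the step. C9 and C11 each keep one hydrogen in the arene. Two ring atoms lie between these carbons on either way round the ring: C10 and C5 on one, C6 and C8 on the other. Apart from hydrogen, two groups sit on the ring. An ethyl group is on C5, and a methyl group is on C8. Both of these carbons are ring neighbours of C11, so C11 stands between the two substituted carbons. The ring neighbours of C9 are C10 and C6, and each of these bears one hydrogen and no carbon group. C9 and C11 themselves carry hydrogen alone. The ethyl and methyl groups stay on C5 and C8 in the arene. In the reactant the ring bonds C9-C10, C9-C6, C5-C11 and C11-C8 are drawn single, while C10-C5 and C8-C6 are drawn double; in the arene all six ring bonds are drawn alike. The path runs from the diene through the saddle point to the arene and dihydrogen, and the drawn bonds to follow along it are H9-H11, H9-C9 and C11-H11. A bond's progress is the share made of its change in Wiberg bond order from end to end of the path; the energies, electronic, in the gas phase, at B3LYP-D3(BJ)/def2-SVP, count from the minimum at the reactant end of the path. The step has a barrier of 46.6 kcal/mol and a reaction energy of -1.5 kcal/mol. At the saddle point H9-H11 measures 1.03 Å (bond order 0.43), H9-C9 measures 1.51 Å (bond order 0.46) and C11-H11 measures 1.50 Å (bond order 0.46). The 113 steps of its class, computed alike, have a median of 48% for how far the three forming and breaking bonds have come at the saddle point, and eight of ten lie between 46% and 48%; here it is 48% on the mean: this step lies at the upper edge of that span, within a point of its end. These steps split at their median reaction energy, -2.4 kcal/mol: the more downhill half has its saddle points at a median of 47%, the other half at 48%: within a point of each other: in this class the two halves do not part; this step is of the less downhill half. Over 167 classes computed alike the classes' saddle points lie at a median of 26% in the most downhill third of the classes, by their median reaction energies (-107.9 kcal/mol to -35.0 kcal/mol), of 39% in the middle third and of 51% in the third at the uphill end (-7.8 kcal/mol to +38.4 kcal/mol); this step's class, at -2.4 kcal/mol, stands in the last third; for related steps textbooks know this direction, the more downhill the earlier the saddle point, as the Hammond postulate. Within 2 points of the median of this step's class: there lie eight of ten or more of its steps, and so much a next step of the class has to allow for.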